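`c1cc([C:10]2=[CH:1][C:8](=[O:9])[C:2](=[O:4])[O:6]2)ccn1`

Start with what is on the page. The starting material is a five-membered ring with one oxygen in it and two carbonyl groups side by side. C2 carries the carbonyl oxygen O4 and is bonded to the ring oxygen O6 on one side and to C8 on the other. C8 carries the second carbonyl oxygen, O9, and is joined to C1. C1 carries one hydrogen and is double-bonded to C10. C10 bears the pyridyl group and closes the ring through O6. The step as drawn is `c1cc([C:10]2=[CH:1][C:8](=[O:9])[C:2](=[O:4])[O:6]2)ccn1>>c1cc([C:10]([CH:1]=[C:8]=[O:9])=[O:6])ccn1.[C-:2]#[O+:4]`. As drawn, from left to right, this step is a loss of carbon monoxide from a furan-2,3-dione to an alpha-oxoketene. Two bonds must break, O6-C2 and C2-C8, and that sets C2 free with O4 as carbon monoxide. On the drawing, O6 ends up as the ketone oxygen on C10, and C1, C8 and O9 end up as the ketene unit.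

From the structures one would expect a single stage, with both bonds going in one transition state. The forecaster reasoned that C2-C8 would lengthen earlier than O6-C2 because a bond between two carbonyl carbons should be the weakest link in the ring. It reasoned that electron density from O6 could then flow toward C8 and that O6-C2 would give way next. The forecaster expected a central transition state. The forecaster thought the pyridyl group would temper what the ring oxygen could donate and that this would keep the barrier from falling.

Now to the calculation. Barriers are counted from the minimum at the reactant end of the path; unless something else is named they are given in electronic energy, in the gas phase, at B3LYP-D3(BJ)/def2-SVP. Bond orders are Wiberg bond orders in the IAO basis. The two bonds to watch are O6-C2 and C2-C8, both on C2. At 2% of the stretch of the path in which the bonds change the electronic energy at B3LYP-D3(BJ)/def2-SVP in the gas phase is 5.5 kcal/mol above the minimum at the reactant end of the path, with O6-C2 at 1.48 Å (bond order 0.87), C2-C8 at 1.62 Å (0.84). Where does the transition state lie? The transition state comes at 49% of the stretch of the path in which the bonds change. As for where the saddle point sits, the blind forecast that the transition state would be central does not hold: judged by how far the bond changes have come, the transition state is late. How high is the climb? The calculation puts the climb at a barrier in electronic energy above the minimum at the reactant end of the path at B3LYP-D3(BJ)/def2-SVP in the gas phase that comes to 27.6 kcal/mol. Beside it stands a barrier in electronic energy above the minimum at the reactant end of the path at ωB97M-V/def2-TZVP//B3LYP-D3(BJ)/def2-SVP in the gas phase that comes to 27.4 kcal/mol. On the height of the climb, the blind forecast of 33.0 kcal/mol for the barrier in electronic energy above the minimum at the reactant end of the path at B3LYP-D3(BJ)/def2-SVP in the gas phase lies 5.4 kcal/mol over the calculated value.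

Do the two bonds go together or one after the other? O6-C2 reaches half of its change at 26% of the stretch of the path in which the bonds change, and C2-C8 reaches half of its change at 44% of that stretch. O6-C2 is further along than C2-C8 at the transition state. Concerning the sequence, the blind forecast that C2-C8 would change before O6-C2 along the path does not hold: along the path O6-C2 changes before C2-C8. The forecast that the path would run in one stage holds: the path has a single stage.

At the saddle point, look at O6-C2 and C2-C8 once more. At 49% of the stretch of the path in which the bonds change the electronic energy at B3LYP-D3(BJ)/def2-SVP in the gas phase is 27.6 kcal/mol above the minimum at the reactant end of the path, with O6-C2 at 2.08 Å (bond order 0.24), C2-C8 at 2.06 Å (0.37). Finally, the point at 49% of that stretch is not the path's end: its energy stands 9.4 kcal/mol above the minimum at the product end of the path. The whole step comes with an 18.2 kcal/mol reaction energy in electronic energy between the minima at the two ends of the path at B3LYP-D3(BJ)/def2-SVP in the gas phase.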